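Let us put the step on the board: `COc1ccc([C:2]2=[CH:7][C:6](=O)[C@@H:4]2OC)cc1>>COc1ccc(/[C:2]([CH:7]=[C:6]=O)=[CH:4]\OC)cc1`.

The forecaster thought at once of the four-membered ring and of how easily it could twist open. It reasoned that the height of the barrier would hang on that twist, and that it would hang as well on how the two substituents treat the stretching bond.

Let us read the drawing slowly, as anyone at this board can. The left-hand molecule holds a four-membered ring. Its members are C2, C7, C6 and C4. C6 carries the carbonyl oxygen, C4 carries a methoxy group and one hydrogen, and C2 carries the methoxyphenyl ring. C2 and C7 share the double bond of the ring. On the right-hand side the ring has opened. C6-C4 breaks, C7-C2 drops to a single bond, C6-C7 rises to a double bond and C2-C4 rises to a double bond. The methoxy group now stands on an open chain, and the carbonyl oxygen stays on C6.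

The step drawn here, read from left to right, is an electrocyclic ring opening of a cyclobutenone to a vinylketene.

The forecaster argued that the oxygen lone pair of the methoxy group on C4 should mix into the breaking bond as it stretches and so lower the barrier. It reasoned that the aryl group on C2 would also help a little by spreading the partial radical or zwitterionic character building on C2 and C7. The forecaster judged that the opening should be close to thermoneutral. The forecaster concluded that the barrier should come out somewhat below that of the unsubstituted cyclobutenone. The forecaster expected C6-C4 to be clearly stretched beyond a normal single bond at the transition state. It concluded from that stretch and from the near balance of the two ends that the transition state should be central.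

Now we leave the forecast and open the calculation. We need one convention for the bonds and atoms: by bond order is meant the Wiberg bond order in the IAO basis, by charge the IAO charge, at B3LYP-D3(BJ)/def2-SVP.

We start with the bond that has to go. The optimised structures have C6-C4 at 1.57 Å at the reactant end of the path and C6-C4 at 2.10 Å at the transition state. The forecast of 2.05 Å for C6-C4 came out 0.05 Å too short, which counts as a hit.

What of the bonds around it? We stay at the saddle point and read them one by one. The breaking bond shows a C6-C4 bond order of 0.40. The other three come with a C6-C7 bond order of 1.37, a C2-C4 bond order of 1.26 and a C7-C2 bond order of 1.32. C6-C4 has made 57% of its change in bond order. On its place along the path, the blind forecast that the transition state would be central holds: the transition state is central.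

What about the charges on the two ends of the breaking bond? The reactant has 0.35 e on C6 at the reactant end of the path and 0.04 e on C4. The saddle point has 0.35 e on C6 at the transition state and -0.03 e on C4.

Now we can turn to the energies, and we write the convention at the top of the board: barriers are counted from the reactant at its lowest located minimum; unless something else is named they are given in electronic energy with zero-point energy, in the gas phase, at ωB97M-V/def2-TZVP//B3LYP-D3(BJ)/def2-SVP. The path has a single stage. For the whole step the calculation gives a reaction energy in electronic energy with zero-point energy between the separate, relaxed molecules of the two sides at ωB97M-V/def2-TZVP//B3LYP-D3(BJ)/def2-SVP in the gas phase that comes to 2.1 kcal/mol.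

What does a surrounding medium do to the climb? We try a polar medium and then a nonpolar one. Going from the gas phase to the SMD (solvation model based on density) continuum model of acetonitrile at B3LYP-D3(BJ)/def2-SVP, in electronic energy, raises the barrier, counted from the reactant at its lowest located minimum, by 1.3 kcal/mol. Going from the gas phase to the SMD (solvation model based on density) continuum model of toluene at B3LYP-D3(BJ)/def2-SVP, in electronic energy, moves the barrier, counted from the reactant at its lowest located minimum, by 1.0 kcal/mol, which counts as about the same.

How high is the barrier itself? Keeping the structures of the saddle point and of the minima on both sides as B3LYP-D3(BJ)/def2-SVP gave them, the barrier in electronic energy with zero-point energy above the reactant at its lowest located minimum in the gas phase is 20.7 kcal/mol at B3LYP-D3(BJ)/def2-SVP, 25.0 kcal/mol at M06-2X/6-31G(d), 22.0 kcal/mol at PBE0-D3(BJ)/def2-TZVP, 25.0 kcal/mol at ωB97X-D/6-311+G(d,p) and 24.3 kcal/mol at ωB97M-V/def2-TZVP. The blind forecast of 22.0 kcal/mol for the barrier in electronic energy with zero-point energy above the reactant at its lowest located minimum at ωB97M-V/def2-TZVP//B3LYP-D3(BJ)/def2-SVP in the gas phase came out 2.3 kcal/mol too low.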